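`Cc1nn(-c2ccc(Cl)cc2Cl)c2c1[C:5](=[O:8])CCC2.[MnH:1]<-1<-2(<-[P:6](C(C)C)(CC[NH:7]2CC[P:4]1(C(C)C)C(C)C)C(C)C)(<-[C-]#[O+])<-[C-]#[O+]`

The organic partner is a ketone: C5 carries O8 and sits in a saturated carbocycle, which is fused to an aromatic ring bearing a dichlorophenyl group. It meets a manganese complex with H1 on Mn1 and H7 on N7, and the step reads `Cc1nn(-c2ccc(Cl)cc2Cl)c2c1[C:5](=[O:8])CCC2.[MnH:1]<-1<-2(<-[P:6](C(C)C)(CC[NH:7]2CC[P:4]1(C(C)C)C(C)C)C(C)C)(<-[C-]#[O+])<-[C-]#[O+]>>Cc1nn(-c2ccc(Cl)cc2Cl)c2c1[C@H:5]([O-:8])CCC2.[Mn+:1]<-1<-2(<-[C-]#[O+])(<-[C-]#[O+])<-[NH:7](CC[P:6]2(C(C)C)C(C)C)CC[P:4]1(C(C)C)C(C)C`. At the start the two molecules form one complex. The change drawn is a hydride transfer from manganese to a carbonyl carbon, which gives an ion pair. The ligands of Mn1 at the start include two carbon monoxide ligands and an amine pincer with two diisopropylphosphino arms. OrbMol v2 (a neural network potential) gave energies and geometries. As the drawing has it, C5-H1 forms, and Mn1-H1 breaks.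

The forecaster saw the drawing, the kind of step, the method and a note on the starting form, and no number. The forecaster weighed the carbon monoxide ligands, which pull electron density from the metal, against the phosphine arms and the amine donor, which push it back, and judged that H1 sat on a fairly electron-rich centre and was reasonably willing to leave. It reasoned that the ketone was the poorer partner, with the electron-rich fused ring donating into the carbonyl and leaving C5 less electrophilic than in a simple aryl ketone, and that losing this conjugation on transfer raised both the barrier and the reaction energy. It judged that separating charges with nothing around them was very costly, but expected H7 on N7 to hydrogen-bond strongly to O8 as charge built, holding the alkoxide against the cationic metal fragment and offsetting much of the penalty. The forecaster also noted the open site left on the metal, only partly compensated by the remaining ligands, and expected the ion pair to lie moderately uphill. It placed the barrier a modest amount above that end point, reasoning that the saddle point came before the ion pair fully relaxed. It read the uphill step as implying a somewhat late saddle point, with Mn1-H1 stretching and C5-H1 closing while staying longer than its final value.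

Now for what the calculation found, geometry first. At the top of the barrier C5-H1 is 1.56 Å, and at the top of the barrier Mn1-H1 comes to 1.77 Å. The guess of 1.48 Å for C5-H1 at the transition state lay 0.08 Å too short, and the guess of 1.80 Å for Mn1-H1 at the saddle point was 0.03 Å too long. On the amine side, O8···H7 is 1.88 Å at the top of the barrier, and N7-H7 is 1.03 Å at the top of the barrier. O8-C5 is 1.26 Å at the top of the barrier. Around the metal, Mn1-N7 reads 2.13 Å at the top of the barrier, and Mn1-P6 is 2.34 Å at the top of the barrier. Mn1-P4 is 2.31 Å at the top of the barrier. Bond lengths at the start and the end are left out, as too few were checked.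

Next come the energies. OrbMol v2 approximates ωB97M-V/def2-TZVPD; a small network taught at that level on like steps corrected its electronic energies. All three points were treated with paired spins, as a singlet. Values are gas-phase electronic energy, counted from the starting form. The computation shows a 21.1 kcal/mol barrier. Just one starting arrangement and conformer of the partners was followed. The guess for the barrier, 16.0 kcal/mol, came out 5.1 kcal/mol too low. The step ends 19.1 kcal/mol above its start, and the final form sits behind a barrier that comes to 2.0 kcal/mol for the way back. The forecast of 10.0 kcal/mol for end minus start came out 9.1 kcal/mol too low.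

Last, a look at the final form and some caveats for these notes. At the end H7 is still on N7 and holds O8, and the two ions lie together as a pair. The drawing omits it, but at the end H1 is still held by Mn1 as well. In one direction, forward or back, the barrier is near the method's error. Zero-point energy is left out of the electronic energies, while a hydrogen moves in this step.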